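`c1ccc([N+:1](=[CH2:9])[O-:8])cc1.CO[CH:5]=[CH2:4]`

Drawn with its labels, the step brings a nitrone with a phenyl group on N1 to an alkene with a methoxy group on C5: `c1ccc([N+:1](=[CH2:9])[O-:8])cc1.CO[CH:5]=[CH2:4]>>CO[C@@H:5]1[CH2:9][N:1](c2ccccc2)[O:8][CH2:4]1`. The step drawn here, read from left to right, is a 1,3-dipolar cycloaddition of a nitrone to an alkene. In the nitrone `[CH2:9]=[N+:1]([O-:8])c1ccccc1`, N1 carries the formal positive charge and has three neighbours: the phenyl group, the methylene carbon C9 and O8, which carries the formal negative charge. In the alkene `[CH2:4]=[CH:5]OC`, C5 bears the methoxy oxygen and one hydrogen, and C4, at the other end of the double bond, is a methylene carbon. Two bonds form: C9-C5 joins the nitrone carbon to the methoxy-bearing carbon, and O8-C4 joins the nitrone oxygen to the methylene end of the alkene. C9-N1 drops to a single bond, and C5-C4 drops to a single bond. The product `CO[C@H:5]1[CH2:4][O:8][N:1](c2ccccc2)[CH2:9]1` is a ring of five atoms with no formal charges, and C5 is a stereocentre as drawn. The path treated here is the exo one, with the methoxy group as the reference group. Barriers are heights above the separated molecules; all barriers rest on electronic energies from B3LYP-D3(BJ)/def2-SVP; no structure was relaxed in a solvent model: each such model acts on the gas-phase geometries as they are. For this step a barrier of 10.1 kcal/mol in the gas phase stands beside one of 11.6 kcal/mol in a conductor-like polarizable continuum model of toluene: a change of +1.5 kcal/mol. Across the 489 steps counted in this class, the shift of the barrier has +1.6 kcal/mol as its median and +0.9 kcal/mol to +2.4 kcal/mol as the span of eight in ten; this step belongs to those counted and lies within that span. If a further step of this class is in question, the barrier in the conductor-like model of toluene is estimated as the one in the gas phase plus 1.6 kcal/mol; that estimate has a margin of 0.8 kcal/mol, the span's greatest distance from the median; that margin is on the change of medium alone. Carried out on this step, the rule gives 10.1 kcal/mol plus 1.6 kcal/mol, that is 11.7 kcal/mol, while the conductor-like model of toluene gives 11.6 kcal/mol, and that leaves 0.1 kcal/mol, inside the margin; without the 1.6 kcal/mol of the rule the gap is 1.5 kcal/mol.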